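The forecaster pictured a four-centre fragmentation on seeing `C[CH:6](C)[C:4](C)(C)[C:5](N)=O>>C[C:6](C)=[C:4](C)C.N[CH:5]=O`. In the reactant, C6 carries two methyl groups and H6; C4 carries two methyl groups and the amide carbon C5. Two bonds must break, C6-H6 and C4-C5, and one must form, C5-H6, while C4-C6 rises to a double bond in the alkene `CC(C)=C(C)C`, which leaves formamide, `NC=O`, as the second product.

The forecaster expected C6, C4, C5 and H6 to make up a cyclic array of four atoms in the transition state. It reasoned that H6 would have to cross between two carbons not collinear with it, an orbitally awkward passage. It argued that the hydrogen would strike the carbonyl carbon directly in a hydride-like way, and that the barrier should stand with those of other thermal four-centre eliminations of saturated molecules. Some help was expected from the substituents. The methyl groups on C4 and C6 should stabilise the partial radical or cationic character expected on C4 as C4-C5 stretches. The forecaster thought that the electrophilic carbonyl carbon should make the transfer slightly cheaper than a plain alkyl acceptor would. The forecaster judged that these aids would only trim the barrier.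

For the geometry, the forecaster reasoned that cleavage of C4-C5 should be advanced at the transition state. The forecaster pictured H6 between C6 and C5 with its transfer still unfinished. The forecaster concluded that an endothermic reaction with these two features should have a central transition state.

The calculation can now be taken item by item, beginning with the energy. For the comparison, what follows is electronic energy at ωB97M-V/def2-TZVP on geometries from B3LYP-D3(BJ)/def2-SVP in the gas phase wherever nothing else is named, with each barrier counted from the minimum at the reactant end of the path. The climb comes out as a barrier of 95.7 kcal/mol in electronic energy above the minimum at the reactant end of the path at ωB97M-V/def2-TZVP//B3LYP-D3(BJ)/def2-SVP in the gas phase. The blind forecast of 78.0 kcal/mol for the barrier in electronic energy above the minimum at the reactant end of the path at ωB97M-V/def2-TZVP//B3LYP-D3(BJ)/def2-SVP in the gas phase lies 17.7 kcal/mol under the calculated value. The step as a whole carries a 23.4 kcal/mol reaction energy in electronic energy between the minima at the two ends of the path at ωB97M-V/def2-TZVP//B3LYP-D3(BJ)/def2-SVP in the gas phase.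

The saddle point itself has a single imaginary frequency of 1220i cm-1. Of the stretching of the three forming and breaking bonds in the imaginary mode, C6-H6 makes up 65%. The carbon-carbon bond that breaks comes next, with C4-C5 measuring 1.55 Å at the reactant end of the path and C4-C5 measuring 1.78 Å at the transition state. The forecast of 2.15 Å for C4-C5 is 0.37 Å longer than the calculated value. The new bond to H6 has C5-H6 measuring 1.11 Å at the product end of the path and C5-H6 measuring 1.26 Å at the transition state. The forecast of 1.45 Å for C5-H6 is 0.19 Å longer than the calculated value. The bond that H6 leaves runs from C6-H6 measuring 1.11 Å at the reactant end of the path to C6-H6 measuring 1.63 Å at the transition state.

Bond orders offer a second measure of the same structure, and the bond orders are of Wiberg's kind, in the IAO basis and the charges are IAO charges, at B3LYP-D3(BJ)/def2-SVP. The optimised saddle point has C5-H6 with a bond order of 0.59 at the transition state and C6-H6 with a bond order of 0.24. Beside these stand C4-C5 with a bond order of 0.63 and C4-C6 with a bond order of 1.09. The carbon that gives up H6 appears as C6 with a charge of -0.07 e at the reactant end of the path and C6 with a charge of 0.18 e at the transition state, and the migrating atom as H6 with a charge of 0.10 e at the reactant end of the path and H6 with a charge of 0.05 e at the transition state.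

How far has each bond come? C5-H6 has made 66% of its change in bond order. C6-H6 has made 74% of its change in bond order. C4-C5 has made 32% of its change in bond order. On average the three forming and breaking bonds stand at 58% of their change in bond order, with a synchronicity of 0.78 at the transition state. Along the path the bonds change in one stage. The blind forecast that the transition state would be central holds: the saddle point is central.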